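Start with the drawings. In the sulfine `C/[C:4](=[S+:2]\[O-:7])C1OCCO1`, C4 carries a methyl group and a dioxolane ring and is double-bonded to S2, with O7 on S2. S2 bears the formal positive charge and O7 the formal negative one. The alkyne is `[CH:8]#[C:9]C(F)(F)F` in the trifluoromethyl member and `[CH:8]#[C:9]C` in the methyl member. In both, C8 is the terminal carbon and C9 carries the group that varies. That group is the one change, and it sits directly on an atom that gains a bond. C4-C9 forms, O7-C8 forms, and a ring of five atoms closes.

The forecaster reasoned that the filled orbital of the sulfine should meet the empty orbital of the alkyne. A methyl group should raise that empty orbital and give a mediocre match. A trifluoromethyl group should lower it strongly and make C8 the electrophilic end, the carbon that O7 would attack. The size of the trifluoromethyl group beside C4 was expected to eat part of the gain. The forecaster concluded that the electronic gain should still outweigh that penalty and that the trifluoromethyl member would have the lower barrier. It guessed a figure for the gap as well.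

Barriers are counted from the separated molecules; unless something else is named they are given in electronic energy, in the gas phase, at ωB97M-V/def2-TZVP//B3LYP-D3(BJ)/def2-SVP. The blind forecast that the trifluoromethyl member would have the lower barrier holds: the barrier in electronic energy above the separated molecules at ωB97M-V/def2-TZVP//B3LYP-D3(BJ)/def2-SVP in the gas phase for the trifluoromethyl member, 19.8 kcal/mol, is lower than that for the methyl member, 27.3 kcal/mol. On the margin, the blind forecast of 3.0 kcal/mol for the gap by which the trifluoromethyl member would lie below the other, both barriers taken in electronic energy above the separated molecules at ωB97M-V/def2-TZVP//B3LYP-D3(BJ)/def2-SVP in the gas phase, came out 4.5 kcal/mol too small. From the trifluoromethyl member to the methyl member, the barrier in electronic energy above the separated molecules at ωB97M-V/def2-TZVP//B3LYP-D3(BJ)/def2-SVP in the gas phase of the methyl member lies 7.5 kcal/mol above that of the trifluoromethyl member.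

The bond at the changed atom comes up next, then the one at the terminal carbon. C4-C9 at the transition state of the trifluoromethyl member, 2.36 Å, is longer than that bond at the transition state of the methyl member, 2.24 Å, and O7-C8 at the transition state of the trifluoromethyl member, 2.01 Å, is shorter than that bond at the transition state of the methyl member, 2.12 Å. The charges are IAO charges and the bond orders are of Wiberg's kind, in the IAO basis, at B3LYP-D3(BJ)/def2-SVP. In the calculation, the transition state is early in both members. O7-C8 and C4-C9 are about equally far along at the transition state of the trifluoromethyl member.

A second pair of barriers comes from the geometry calculation itself: the barrier in electronic energy above the separated molecules at B3LYP-D3(BJ)/def2-SVP in the gas phase for the trifluoromethyl member, 8.7 kcal/mol, is lower than that for the methyl member, 16.6 kcal/mol. At the end of the step, the reaction energy in electronic energy between the separate, relaxed molecules of the two sides at ωB97M-V/def2-TZVP//B3LYP-D3(BJ)/def2-SVP in the gas phase for the methyl member, -49.9 kcal/mol, is higher than that for the trifluoromethyl member, -60.2 kcal/mol.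

Now for the charges at the reacting carbons. At the changed atom, the charge on C9 at the transition state of the trifluoromethyl member, -0.18 e, is more negative than that at the transition state of the methyl member, -0.06 e. On the sulfine side, the charge on C4 at the transition state of the trifluoromethyl member, -0.12 e, and that at the transition state of the methyl member, -0.14 e, are about the same. Then comes the terminal carbon: the charge on C8 at the transition state of the methyl member, -0.14 e, is more negative than that at the transition state of the trifluoromethyl member, -0.06 e.

Does the barrier go with the charge on C8 in this pair?

In this pair the lower barrier in electronic energy above the separated molecules at ωB97M-V/def2-TZVP//B3LYP-D3(BJ)/def2-SVP in the gas phase goes with the less negative charge on C8 at the transition state.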